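Notes on one step, drawn with labels: `C[C:5](C)(C)[CH:7]1C[CH:4]=[N:6][NH:9]1>>C[C:5](C)(C)[C@@H:4]1C[CH-:7][NH+:9]=[N:6]1`.

The forecaster's first thought on seeing the two structures: this should be a tert-butyl group shifting across one ring carbon. Reading the drawing, the reactant `C[C:5](C)(C)[CH:7]1C[CH:4]=[N:6][NH:9]1` is a five-membered ring made of C7, a methylene carbon, C4, N6 and N9. The quaternary carbon C5 of the tert-butyl group is bonded to C7, and C7 is bonded to N9, which bears a hydrogen. C4 is doubly bonded to N6, and the ring methylene links C4 and C7. The other side of the arrow is `C[C:5](C)(C)[C@@H:4]1C[CH-:7][NH+:9]=[N:6]1`. There C5 is bonded to C4, C7 bears a formal negative charge, and N9 bears a formal positive charge with its hydrogen still on it. So C5-C7 breaks, C5-C4 forms, C4-N6 drops to a single bond, and N6-N9 rises to a double bond. C7-N9 is drawn single on both sides.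

The forecaster reasoned that the hydrogen left on N9 would make the product a zwitterion. The step should then be strongly uphill. The forecaster concluded that the transition state would lie toward the product side and be late. The forecaster thought that a shift of an alkyl group over one carbon would have no cheap concerted route. C5 would have to bridge C7 and C4 with both partial bonds long. The forecaster argued that a strong carbon-carbon bond would be lost with weak compensation from the forming one, and that the product would add a cost of its own. The forecaster inferred that a late transition state would make C5-C4 the shorter of the two partial bonds and C5-C7 the longer. The forecaster guessed a figure for the barrier and for each of these two distances.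

Now the calculation. The level is ωB97M-V/def2-TZVP//B3LYP-D3(BJ)/def2-SVP in the gas phase and the energies are given in electronic energy, unless something else is named; a barrier is counted from the minimum at the reactant end of the path. For the step as a whole, the calculation gives a reaction energy in electronic energy between the minima at the two ends of the path at ωB97M-V/def2-TZVP//B3LYP-D3(BJ)/def2-SVP in the gas phase that comes to 26.6 kcal/mol. To get across, the system has to pass a barrier in electronic energy above the minimum at the reactant end of the path at ωB97M-V/def2-TZVP//B3LYP-D3(BJ)/def2-SVP in the gas phase that comes to 77.9 kcal/mol. The blind forecast of 60.0 kcal/mol for the barrier in electronic energy above the minimum at the reactant end of the path at ωB97M-V/def2-TZVP//B3LYP-D3(BJ)/def2-SVP in the gas phase came out 17.9 kcal/mol too low.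

On to the geometry. Start with C5-C7, the bond that breaks. The path has a C5-C7 distance of 1.56 Å at the reactant end of the path, and then a C5-C7 distance of 2.66 Å at the transition state. The forecast of 2.35 Å for C5-C7 came out 0.31 Å too short.

The new bond is C5-C4. The optimised structure has a C5-C4 distance of 2.46 Å. The forecast of 2.05 Å for C5-C4 came out 0.41 Å too short. The path ends with a C5-C4 distance of 1.55 Å at the product end of the path.

Next, the electrons, and a note for later reading: charges are IAO charges and bond orders are Wiberg bond orders in the IAO basis, at B3LYP-D3(BJ)/def2-SVP. For the atom that gives up the migrating group, the path starts with a charge of -0.01 e on C7 at the reactant end of the path and arrives at a charge of -0.11 e on C7 at the transition state. The migrating carbon goes with a charge of 0.05 e on C5 at the reactant end of the path and then a charge of -0.02 e on C5 at the transition state. The atom that receives it has a charge of -0.06 e on C4 at the reactant end of the path and then a charge of -0.04 e on C4 at the transition state.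

How far have the bonds come at the top of the climb? The two bonds of the shift stand as C5-C7 with a bond order of 0.32 beside C5-C4 with a bond order of 0.32. The ring bonds on the list show C7-N9 with a bond order of 1.34 and C4-N6 with a bond order of 1.51. C5-C7 has covered 67% of the way to its product bond order, while C5-C4 has covered 34% of the way to its product bond order. Along the path C5-C7 changes before C5-C4, and the path has a single stage. As a single figure for the pair, there is a synchronicity of 0.67 at the transition state. The two forming and breaking bonds have made 51% of their change in bond order on average at the transition state. The blind forecast that the transition state would be late does not hold: the saddle point is central.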